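Notes to self: start from the bonds that form or break, straight off the drawings. The first reaction: `C=C[N:4]=[CH2:3].N[C:10]#[N:2]>>C=C[N:4]([N+:2]#[C:10]N)[CH2-:3]`. One bond forms here, N2-N4. It joins the nitrogen of the cyano group to the imine nitrogen. In the same step C3-N4 drops to a single bond. No bond breaks in this drawing: every atom keeps the neighbours it started with and N4 picks up one new neighbour.

Now the pieces of that drawing. The imine is `C=C[N:4]=[CH2:3]`: N4 carries a vinyl group on one side and is joined to the methylene end C3 on the other. Its partner on the left is `N[C:10]#[N:2]`, a cyano group with an amino group on its carbon C10. Neither has a ring. On the right stands `C=C[N:4]([N+:2]#[C:10]N)[CH2-:3]`. N4 now carries three groups: the vinyl group, the methylene carbon C3 and N2. A formal plus sits on N2 and a formal minus on C3, with N4 between them, one bond from each. The amino group stays on C10, and the vinyl group comes through untouched. What is new at the end is a nitrogen-nitrogen single bond and two opposite formal charges on one molecule. In this reaction the hydrogens sit on the vinyl group, on C3 and on the amino nitrogen, and each stays on the atom that carries it.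

The second reaction: `C[CH:6]=[CH2:5].C[CH2:9][C:8]1(N)C[NH:13]1>>C[CH:6]([CH3:5])[NH:13]C/[C:8](N)=[CH:9]/C`. Here two bonds form and two break. C5-H9 and C6-N13 form, while C9-H9 and N13-C8 break. On top of those, C8-C9 rises to a double bond and C6-C5 drops to a single bond. The alkene is `C[CH:6]=[CH2:5]`, propene, with its double bond between the terminal carbon C5 and C6, which bears the methyl group. The other molecule on the left is `C[CH2:9][C:8]1(N)C[NH:13]1`, an aziridine: a three-membered ring of C8, N13 and one unlabelled methylene carbon. C8 carries an amino group and an ethyl group. The methylene carbon of that ethyl group is C9, and H9 is one of its hydrogens. N13 carries a hydrogen of its own.

On the right stands `C[CH:6]([CH3:5])[NH:13]C/[C:8](N)=[CH:9]/C`, and the ring is gone. N13 now links the old ring methylene carbon to C6. C6 carries two methyl groups, and one of them is C5, which has taken up H9. C8 keeps its amino group and sits in a double bond to C9, which still bears its methyl group. The reacting atoms C5, C6, N13, C8, C9 and H9 make up a ring of six atoms at the transition state.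

Reading the two drawings next to each other: a nitrogen is a reacting atom in both, and in both an amino group sits on a carbon and stays there. Each product is an open chain. The new bond between heavy atoms joins two nitrogens in one drawing, and a carbon to a nitrogen in the other. One drawing opens a ring and the other has no ring at all. One ends with formal charges on its product, and the other shows none on any atom.

For the changing bonds in the two drawings, one or more of the bonds that form or break in the second reaction end at a hydrogen atom, in the first reaction none does; both start from two molecules and end as one; the two are paired because their electronic barriers lie within 5.0 kcal/mol, their heavy atoms within three, they share no molecule and are not of one class. Back in the second drawing, the hydrogens sit on the propene carbons, the ethyl group, the ring methylene carbon, N13 and the amino nitrogen, and H9 is the one that changes its neighbour.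

All barriers here stand at ωB97M-V/def2-TZVP on geometries from B3LYP-D3(BJ)/def2-SVP in the gas phase; each barrier is counted from the separated molecules. A frequency calculation at B3LYP-D3(BJ)/def2-SVP gives the zero-point and thermal terms; the temperature is 298.15 K.

From electronic energy to free energy, the first reaction's barrier in kcal/mol reads 58.1 (electronic energy), 59.1 (zero-point energy added), 58.3 (enthalpy), 70.2 (free energy, harmonic, 1 atm), 68.6 (free energy, low modes after Grimme, 1 M).

From electronic energy to free energy, the second reaction's barrier in kcal/mol reads 58.8 (electronic energy), 57.1 (zero-point energy added), 56.6 (enthalpy), 69.2 (free energy, harmonic, 1 atm), 67.6 (free energy, low modes after Grimme, 1 M).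

Moving the standard state from 1 atm to 1 M lowers both free-energy barriers by 1.9 kcal/mol at 298.15 K (RT ln 24.46): in each reaction two molecules become one saddle point. The low modes' treatment after Grimme moves the first reaction's barrier by about +0.2 and the second's by about +0.3 kcal/mol in the last step, apart from the standard state.

The two barriers lie within 1.0 kcal/mol of each other at both ends of the series, in electronic energy and in free energy (low modes after Grimme, 1 M). Zero-point energy changes the first reaction's barrier less the second's by +2.7, the step to enthalpy by -0.3, the step to free energy by -0.7 and the last step by 0.0 kcal/mol: +1.7 kcal/mol in all, from -0.7 kcal/mol in electronic energy to +1.0 kcal/mol in free energy (low modes after Grimme, 1 M); a plus raises the first reaction's barrier against the second's. Of the four steps zero-point energy moves the gap most; that step leads in 57 of every 100 pairs of this kind (a hydrogen at the changing bonds in one reaction alone; both from two molecules to one) chosen as this one is, computed alike, in which one step leads at all; zero-point energy and the step to free energy pull against each other. Zero-point energy shifts the second reaction's barrier by -1.7 and the first reaction's by +1.0 kcal/mol; the lower of the two steps is the second reaction's.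

In the second reaction as drawn, C9-H9 sits on the methylene carbon of the ethyl group, right beside C8 of the three-membered ring. Before anything changes the first reaction has seven bonds to hydrogen as drawn, the second sixteen. The first reaction has seven modes above 2,500 cm-1 in the two separate molecules and seven at the saddle point; the second has sixteen and fifteen; in both the first count equals the number of bonds to hydrogen atoms; C9-H9, the one bond to hydrogen that breaks in the second reaction, stands beside one such mode that is missing at its saddle point; the first reaction has no bond to hydrogen that breaks and keeps every such mode. The modes above 2,500 cm-1 move the first reaction's barrier by +0.2 and the second's by -4.5 kcal/mol: the second reaction's part is the lower; all other modes together move the first's by +0.8 and the second's by +2.8 kcal/mol. The zero-point step is the lower where a hydrogen is among the atoms whose bonds form or break, as in 67 of 100 pairs of this kind; here every pair of the kind is counted, whichever step leads, and only the two zero-point steps are compared. The modes above 2,500 cm-1 are the stretches of the bonds to hydrogen; in the second reaction the hydrogen whose bond breaks has no such stretch at the saddle point, and that stretch's zero-point energy comes off the barrier; of the gap of 4.7 kcal/mol that the modes above 2,500 cm-1 put between the two zero-point steps, all other modes together close 2.0 kcal/mol again.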